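`[H]/N=[CH:9]\[NH:6]/[C:7](N)=[C:2](\C)N`

Two bonds carry this rearrangement: C2-C9 forms and N6-C9 breaks. In the reactant `[H]/N=[CH:9]\[NH:6]/[C:7](N)=[C:2](\C)N` the formimidoyl carbon C9 is attached to N6, and N6 is attached to C7, which is drawn with a double bond to C2. In the product `[H]/N=[CH:9]\[C@@:2](C)(N)/[C:7](N)=[N:6]/[H]` the same C9 is attached to C2, which now bears four substituents: the methyl group, the amino group, C7 and C9. As drawn, C7-C2 drops to a single bond, and N6-C7 rises to a double bond, leaving N6 as an imine nitrogen that keeps its hydrogen. The migrating group thus passes from one end of the N6, C7, C2 chain to the other. At the saddle point the reacting atoms C2, C7, N6 and C9 form a ring of four atoms.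

The saddle point and the minima on either side of it were optimised at B3LYP-D3(BJ)/def2-SVP; every other level treated below is a single point on those structures. What this case can show is limited to one matter. How high is the barrier for this shift, and what number does each of the levels attach to it? How does the balance between the two minima come out at each of them?

A convention comes before any value: energies are given in electronic energy at B3LYP-D3(BJ)/def2-SVP in the gas phase, unless something else is named, and a barrier is counted from the minimum at the reactant end of the path. For the barrier, keeping the structures of the saddle point and of the minima on both sides as B3LYP-D3(BJ)/def2-SVP gave them, the barrier in electronic energy above the minimum at the reactant end of the path in the gas phase is 53.0 kcal/mol at B3LYP-D3(BJ)/def2-SVP, 53.7 kcal/mol at B3LYP/def2-SVP and 51.7 kcal/mol at ωB97M-V/def2-TZVP.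

The reaction energies are taken in the same order of levels. At the level of the geometry the computed result is a reaction energy in electronic energy between the minima at the two ends of the path at B3LYP-D3(BJ)/def2-SVP in the gas phase that comes to 3.1 kcal/mol. Leaving out the dispersion term, one obtains a reaction energy in electronic energy between the minima at the two ends of the path at B3LYP/def2-SVP//B3LYP-D3(BJ)/def2-SVP in the gas phase that comes to 4.7 kcal/mol. The third level yields a reaction energy in electronic energy between the minima at the two ends of the path at ωB97M-V/def2-TZVP//B3LYP-D3(BJ)/def2-SVP in the gas phase that comes to -1.1 kcal/mol.

The shifts of the barrier against the level of the geometry remain. For the dispersion term, at B3LYP-D3(BJ)/def2-SVP, in electronic energy, the D3(BJ) dispersion term moves the barrier, counted from the minimum at the reactant end of the path, by 0.6 kcal/mol, which counts as about the same. For the third level, in electronic energy in the gas phase, the change from B3LYP-D3(BJ)/def2-SVP to ωB97M-V/def2-TZVP//B3LYP-D3(BJ)/def2-SVP lowers the barrier, counted from the minimum at the reactant end of the path, by 1.4 kcal/mol.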